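`Br[C:8]#[N+:6][O-:2].CO[C@H](C)[CH:1]=[O:3]`

The bonds of this step change in a ring of five atoms at the saddle point, C8, N6, O2, C1 and O3, and the reaction as drawn is `Br[C:8]#[N+:6][O-:2].CO[C@H](C)[CH:1]=[O:3]>>CO[C@H](C)[C@@H:1]1[O:2][N:6]=[C:8](Br)[O:3]1`. As drawn, from left to right, this step is a 1,3-dipolar cycloaddition of a nitrile oxide to a carbonyl group.

On the left, `[O-:2][N+:6]#[C:8]Br` carries bromine on C8, and C8 is triple-bonded to N6, which bears a formal positive charge and holds O2 with a formal negative charge. The other molecule, `CO[C@H](C)[CH:1]=[O:3]`, has a carbonyl group, C1 double-bonded to O3, and C1 is attached to a carbon bearing a methoxy group and a methyl group. Two bonds form, C8-O3 and O2-C1. O3-C1 drops to a single bond, and C8-N6, drawn triple on the left, is drawn double on the right. The product `CO[C@H](C)[C@@H:1]1[O:2][N:6]=[C:8](Br)[O:3]1` holds these atoms in a five-membered ring, with bromine still on C8 and the methoxy-bearing carbon still on C1.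

The saddle point and the minima on both sides were optimised at B3LYP-D3(BJ)/def2-SVP; each of the other levels discussed here is a single point on those structures. How high does the saddle point stand above the two separate molecules? How far does that figure differ from one level to the next? And what reaction energy does each level assign to the step? The level is B3LYP-D3(BJ)/def2-SVP in the gas phase, the energies are given in electronic energy and a barrier is counted from the separated molecules, unless something else is named.

Two of the levels keep the functional of the optimisation and change its basis set. Of this pair, with B3LYP-D3(BJ)/def2-SVP as the reference, B3LYP-D3(BJ)/6-31G(d)//B3LYP-D3(BJ)/def2-SVP gives a barrier, counted from the separated molecules, that is 3.2 kcal/mol lower, in electronic energy in the gas phase. In the other case, with B3LYP-D3(BJ)/def2-SVP as the reference, B3LYP-D3(BJ)/def2-TZVP//B3LYP-D3(BJ)/def2-SVP gives a barrier, counted from the separated molecules, that is 1.9 kcal/mol higher, in electronic energy in the gas phase.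

The remaining three levels differ from the reference in both functional and basis set, and they share their basis set with the second of that pair. Taking these in turn, with B3LYP-D3(BJ)/def2-SVP as the reference, M06-2X/def2-TZVP//B3LYP-D3(BJ)/def2-SVP gives a barrier, counted from the separated molecules, that is 5.4 kcal/mol higher, in electronic energy in the gas phase. Then with B3LYP-D3(BJ)/def2-SVP as the reference, PBE0-D3(BJ)/def2-TZVP//B3LYP-D3(BJ)/def2-SVP gives a barrier, counted from the separated molecules, that is 2.2 kcal/mol higher, in electronic energy in the gas phase. For the third, with B3LYP-D3(BJ)/def2-SVP as the reference, ωB97M-V/def2-TZVP//B3LYP-D3(BJ)/def2-SVP gives a barrier, counted from the separated molecules, that is 2.2 kcal/mol higher, in electronic energy in the gas phase.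

Now the barriers themselves. One set of structures, the saddle point and the minima on both sides as optimised at B3LYP-D3(BJ)/def2-SVP, gives a barrier in electronic energy above the separated molecules in the gas phase of 8.7 kcal/mol at B3LYP-D3(BJ)/def2-SVP, 5.5 kcal/mol at B3LYP-D3(BJ)/6-31G(d), 10.6 kcal/mol at B3LYP-D3(BJ)/def2-TZVP, 14.1 kcal/mol at M06-2X/def2-TZVP, 10.9 kcal/mol at PBE0-D3(BJ)/def2-TZVP and 10.9 kcal/mol at ωB97M-V/def2-TZVP.

The two sides of the step remain to be compared. The step as drawn carries a -38.3 kcal/mol reaction energy at B3LYP-D3(BJ)/def2-SVP in the gas phase, in electronic energy, between the separate, relaxed molecules of the two sides. Beside it stand a -44.1 kcal/mol reaction energy at B3LYP-D3(BJ)/6-31G(d)//B3LYP-D3(BJ)/def2-SVP in the gas phase, in electronic energy, between the separate, relaxed molecules of the two sides and a -35.6 kcal/mol reaction energy at B3LYP-D3(BJ)/def2-TZVP//B3LYP-D3(BJ)/def2-SVP in the gas phase, in electronic energy, between the separate, relaxed molecules of the two sides. With the other functionals come a -44.0 kcal/mol reaction energy at M06-2X/def2-TZVP//B3LYP-D3(BJ)/def2-SVP in the gas phase, in electronic energy, between the separate, relaxed molecules of the two sides and a -42.9 kcal/mol reaction energy at PBE0-D3(BJ)/def2-TZVP//B3LYP-D3(BJ)/def2-SVP in the gas phase, in electronic energy, between the separate, relaxed molecules of the two sides. The third of them carries a -46.4 kcal/mol reaction energy at ωB97M-V/def2-TZVP//B3LYP-D3(BJ)/def2-SVP in the gas phase, in electronic energy, between the separate, relaxed molecules of the two sides.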